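Closing the ring in `O=C[C:2]([CH:5]=[CH2:4])=[CH2:8].C[C:7](c1ccco1)=[S:6]>>C[C@:7]1(c2ccco2)[CH2:4][CH:5]=[C:2](C=O)[CH2:8][S:6]1` takes two new bonds, C4-C7 and C8-S6, and no pair of atoms comes apart. Along the way C7-S6, C4-C5 and C2-C8 each drops to a single bond, while C5-C2 rises to a double bond. The product ring holds six atoms: S6, C7, C4, C5, C2 and C8. The diene `[CH2:4]=[CH:5][C:2](=[CH2:8])C=O` carries a formyl group on C2. Its counterpart `[CH2:4]=[CH:5][C:2](=[CH2:8])C#N` carries a cyano group on the same atom, and the thione `C[C:7](=[S:6])c1ccco1` stays as it is. C2 takes part in neither new bond. It lies next to C8, the diene end that bonds to S6, and C5 separates it from C4, the end that bonds to C7. What does exchanging one group for the other do to the barrier? Does the geometry of the saddle point change at C8-S6, beside the group, or at C4-C7, at the remote end?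

To put energies on this, energies are given in electronic energy at ωB97M-V/def2-TZVP//B3LYP-D3(BJ)/def2-SVP in the gas phase and a barrier is counted from the separated molecules, unless something else is named. In the calculation, from the cyano member to the formyl member the barrier in electronic energy above the separated molecules at ωB97M-V/def2-TZVP//B3LYP-D3(BJ)/def2-SVP in the gas phase goes down by 3.6 kcal/mol, from 10.7 kcal/mol to 7.1 kcal/mol.

Each transition state can now be read bond by bond. The group stands on C2, and C8 is its neighbour. The bond to ask about then is C8-S6. C8-S6 at the transition state of the cyano member, 2.06 Å, is longer than that bond at the transition state of the formyl member, 2.01 Å. Then comes C4-C7, at the end of the diene beyond C5. C4-C7 at the transition state of the cyano member, 2.64 Å, is longer than that bond at the transition state of the formyl member, 2.52 Å. Bond orders offer a second view of the two new bonds, and the bond orders are of Wiberg's kind, in the IAO basis, at B3LYP-D3(BJ)/def2-SVP. How far have they come? On average the two forming bonds stand at 51% of their change in bond order at the transition state of the formyl member, and on average the two forming bonds stand at 46% of their change in bond order at the transition state of the cyano member. Within each member, which of the two has come further? At the transition state of the formyl member, C8-S6 is further along than C4-C7, and C8-S6 is further along than C4-C7 at the transition state of the cyano member. How evenly do the two bonds change? The synchronicity at the transition state of the cyano member, 0.43, and that at the transition state of the formyl member, 0.47, are about the same. As for the place of the saddle point on the path, the transition state is central in both members.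

Where does each step end? The product is the six-membered ring, with the group on C2 and a double bond between C5 and C2. For this end of the path, the reaction energy in electronic energy between the separate, relaxed molecules of the two sides at ωB97M-V/def2-TZVP//B3LYP-D3(BJ)/def2-SVP in the gas phase for the cyano member, -38.1 kcal/mol, is higher than that for the formyl member, -41.4 kcal/mol. A second pair of barriers stands beside the first: the barrier in electronic energy above the separated molecules at B3LYP-D3(BJ)/def2-SVP in the gas phase for the formyl member, 0.6 kcal/mol, is lower than that for the cyano member, 3.7 kcal/mol. Does the C4-C7 distance at the transition state go along with the barrier here?

In this pair the lower barrier in electronic energy above the separated molecules at ωB97M-V/def2-TZVP//B3LYP-D3(BJ)/def2-SVP in the gas phase goes with the shorter C4-C7 distance at the transition state.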